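`c1ccc([C:4]([CH:9]=[C:8]=[O:7])=[O:3])cc1.[CH:10]#[CH:1]>>c1ccc(-[c:4]2[cH:9][c:8](=[O:7])[cH:1][cH:10][o:3]2)cc1`

`CC(=O)OC[C:4](=[O:3])[CH:9]=[C:8]=[O:7].[CH:10]#[CH:1]>>CC(=O)OC[c:4]1[o:3][cH:10][cH:1][c:8](=[O:7])[cH:9]1`

Each of the two reactions drawn here, read from left to right, is a [4+2] cycloaddition of an alpha-oxoketene with an alkyne to a 4H-pyran-4-one.

What stays the same in both reactions is the alkyne partner, acetylene, with its atoms C10 and C1, and the reacting frame of the other partner: a ketone carbonyl, O3 on C4, joined through C4-C9 to a ketene unit of C9, C8 and O7. In the phenyl member and in the acetoxymethyl member alike, two bonds form, O3-C10 and C8-C1, and these link the two molecules at both ends of the alkyne. No bond breaks as drawn. Within the frame, O3-C4 drops to a single bond, C9-C8 drops to a single bond, and C4-C9 rises to a double bond; C10-C1, a triple bond in acetylene, drops to a double bond. The one group that is changed sits on C4: a phenyl ring in the phenyl member, attached through a ring carbon, and in the acetoxymethyl member a methylene carbon bearing the oxygen of an acetate ester. C4 is an end of neither new bond; it stands next to O3, which is an end of O3-C10. Each product is a pyranone, a six-membered ring holding one oxygen atom and a carbonyl group, and it keeps the group of its member on the ring carbon next to that oxygen.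

At 1.0 kcal/mol or less a gap counts as too close to call; no structure is optimised anew in the solvent model: the geometries are the gas-phase ones; either member's barrier starts from the separated molecules; the numbers compared are electronic energies at B3LYP-D3(BJ)/def2-SVP. In the gas phase the barrier is 14.7 kcal/mol for the phenyl member and 15.9 kcal/mol for the acetoxymethyl member: the phenyl member has the lower barrier, by 1.2 kcal/mol. The phenyl member's barrier stands at 17.9 kcal/mol and the acetoxymethyl member's at 18.4 kcal/mol in a conductor-like polarizable continuum model of acetonitrile: the two lie 0.5 kcal/mol apart, too close to call. Going from the gas phase to the conductor-like model of acetonitrile, the barrier of the phenyl member moves by +3.2 kcal/mol, that of the acetoxymethyl member by +2.5 kcal/mol; with its sign, as the acetoxymethyl member's barrier less the phenyl member's, the gap reads +1.2 kcal/mol and then +0.5 kcal/mol: a move of 0.7 kcal/mol. Across 299 counted pairs of 216 reactions in this class, a gap moves by 0.4 kcal/mol in the median where a barrier moves by 2.6 kcal/mol (sizes alone), and by 0.7 kcal/mol or less in eight pairs of ten; of the 196 pairs whose gap is called in the gas phase, the order in the conductor-like model of acetonitrile is the same in 170, the reverse in 2 and too close to call in 24; this pair is among those counted. Turning to a further pair of the class, the gap in the gas phase carries over to the conductor-like model of acetonitrile as it is, within 0.7 kcal/mol in eight cases of ten; against a gap's 0.4 kcal/mol, a barrier's own median move is 2.6 kcal/mol: twice as much or more; what is counted is what the change of medium does to a pair's gap, not the error of the continuum model. For this pair the gap's move is 0.7 kcal/mol: within the 0.7 kcal/mol that covers eight cases of ten; the pair's order, called in the gas phase, comes too close to call in the conductor-like model of acetonitrile.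

How often such an estimate holds was counted on some computed cases of the class; for further cases it may hold less often.

B3LYP-D3(BJ)/def2-SVP puts the gas-phase barriers too low: on the same geometries ωB97M-V/def2-TZVP gives 22.7 kcal/mol for the phenyl member and 22.5 kcal/mol for the acetoxymethyl member. By those values the two barriers are too close to rank.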